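`FC(F)(F)[C:6]#[CH:5].C[B:9](Cl)[Cl:8]`

One molecule is an alkyne: C5 carries a hydrogen atom, and C6 carries the trifluoromethyl group. In the other, boron B9 bears a methyl group and two chlorine atoms, one of which is labelled Cl8. The step as drawn is `FC(F)(F)[C:6]#[CH:5].C[B:9](Cl)[Cl:8]>>C[B:9](Cl)/[CH:5]=[C:6](/C(F)(F)F)[Cl:8]`.

As drawn, from left to right, this step is a haloboration of an alkyne, boron and the halogen adding to one side over four centres.

Which bonds change in the drawing? C5-B9 forms and C6-Cl8 forms, while B9-Cl8 breaks. C5-C6 is drawn triple on the left and double on the right. Boron thus ends on the carbon that carries hydrogen, and Cl8 ends on the carbon that carries the trifluoromethyl group. The methyl group and the second chlorine atom stay on boron.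

Where was the saddle point of this step located? It was optimised at B3LYP-D3(BJ)/def2-SVP, as were the minima on both sides. Three further levels are single points on those geometries: M06-2X/6-31G(d), M06-2X/def2-TZVP and ωB97X-D/def2-TZVP. What does each of them do to the barrier, and what value does each assign to it? What reaction energy does each assign to the step?

The shifts come first. What follows is electronic energy at B3LYP-D3(BJ)/def2-SVP in the gas phase wherever nothing else is named, with each barrier counted from the separated molecules.

What does going to the first single-point level do to the barrier? From B3LYP-D3(BJ)/def2-SVP to M06-2X/6-31G(d)//B3LYP-D3(BJ)/def2-SVP the barrier, counted from the separated molecules, rises by 2.1 kcal/mol; both barriers are in electronic energy in the gas phase.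

The second single-point level keeps that functional and changes the basis set. From B3LYP-D3(BJ)/def2-SVP to M06-2X/def2-TZVP//B3LYP-D3(BJ)/def2-SVP the barrier, counted from the separated molecules, rises by 5.6 kcal/mol; both barriers are in electronic energy in the gas phase.

The third keeps that basis set and changes the functional. From B3LYP-D3(BJ)/def2-SVP to ωB97X-D/def2-TZVP//B3LYP-D3(BJ)/def2-SVP the barrier, counted from the separated molecules, rises by 6.1 kcal/mol; both barriers are in electronic energy in the gas phase.

How high is the barrier itself at each level? On the geometries optimised at B3LYP-D3(BJ)/def2-SVP, the saddle point's and those of the minima on both sides, the barrier in electronic energy above the separated molecules in the gas phase comes to 19.7 kcal/mol at B3LYP-D3(BJ)/def2-SVP, 21.8 kcal/mol at M06-2X/6-31G(d), 25.3 kcal/mol at M06-2X/def2-TZVP and 25.8 kcal/mol at ωB97X-D/def2-TZVP.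

What about the step as a whole, from the separate reactants to the separate product? The calculation assigns it a -23.3 kcal/mol reaction energy in electronic energy between the separate, relaxed molecules of the two sides at B3LYP-D3(BJ)/def2-SVP in the gas phase. Next in the same order stands a -22.8 kcal/mol reaction energy in electronic energy between the separate, relaxed molecules of the two sides at M06-2X/6-31G(d)//B3LYP-D3(BJ)/def2-SVP in the gas phase. The order continues with a -19.4 kcal/mol reaction energy in electronic energy between the separate, relaxed molecules of the two sides at M06-2X/def2-TZVP//B3LYP-D3(BJ)/def2-SVP in the gas phase. It closes with a -20.0 kcal/mol reaction energy in electronic energy between the separate, relaxed molecules of the two sides at ωB97X-D/def2-TZVP//B3LYP-D3(BJ)/def2-SVP in the gas phase.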